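`[CuH:4]<-1<-2(<-[CH:1](=[CH2:5]2)c2n(C)c3ccccc3n2)<-[P](CC[P:3]1(C(C)C)C(C)C)(C(C)C)C(C)C`

Next to the metal sit a hydride, H4, two phosphorus atoms, among them P3, and an alkene, C1-C5, held side-on; C5 is the terminal carbon, and the inner carbon C1 carries a fused aromatic ring system through a ring carbon bonded to both of its nitrogens, one of which bears a methyl group: `[CuH:4]<-1<-2(<-[CH:1](=[CH2:5]2)c2n(C)c3ccccc3n2)<-[P](CC[P:3]1(C(C)C)C(C)C)(C(C)C)C(C)C>>[Cu:4]<-1(<-[P:3](C(C)C)(CC[P]1(C(C)C)C(C)C)C(C)C)[C@H:1](c1n(C)c2ccccc2n1)[CH3:5]`. In kind, the step is an insertion of an alkene into a copper-hydrogen bond that leaves copper on the inner carbon. In the starting complex Cu4 holds bis(diisopropylphosphino)ethane. As the drawing has it, C5-H4 forms, and Cu4-H4 and Cu4-C5 break. The source of both geometries and energies is a neural network potential named OrbMol v2; OrbMol v2 was fitted to ωB97M-V/def2-TZVPD, and a small network taught at this level on like steps corrected both geometries and energies.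

In the end drawing, Cu4 holds C1 and both phosphorus atoms. C5 has become a methyl group carrying the former H4, and C1 is a stereocentre with copper, one hydrogen, the ring system and that methyl group as its substituents.

The drawing leaves several matters open. Which carbon of the alkene takes the hydride, and did the calculation decide this? The drawing fixed the direction of addition, the calculation did not choose it, and the direction with Cu4 on C5 is not part of this account. Does the hydride attack some other group of the molecule before the alkene? Whether the hydride would take another group of the molecule first was not examined. Which spin state applies along the step? All three points were calculated as singlets. Was any other step of the cycle treated? Only this step of the cycle was computed.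

Now the shape at the three points, beginning with the new bond. C5-H4 moves from 1.82 Å at the saddle point to 1.09 Å in the second minimum. The hydrogen's old partner comes next. Cu4-H4 is 1.57 Å in the first minimum and 1.58 Å at the saddle point. The alkene carbons give the next part of the picture. C1-C5 goes from 1.38 Å through 1.41 Å in the transition state to 1.53 Å. C5 is the carbon that parts from the metal. Cu4-C5 moves from 2.09 Å through 2.07 Å in the transition structure to 2.87 Å. C1 stays on copper and becomes the alkyl carbon of the product. In the second minimum Cu4-C1 measures 2.02 Å. The chelate remains on the metal throughout. Cu4-P3 runs from 2.26 Å in the transition state to 2.25 Å in the second minimum.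

Last come the energies. The scale is gas-phase electronic energy, from the starting minimum. The step climbs over a 2.2 kcal/mol barrier. One initial conformer lies behind the barrier. The step ends 25.1 kcal/mol below its start. The second minimum then faces 27.3 kcal/mol for the reverse step. Two cautions belong with these values. One barrier of the step, forward or back, is near the error of the method. The electronic energies contain no zero-point energy, and a hydrogen moves in this step.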